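To make and to break, by atom label, in `CC(C)[C:3]([CH:6]=[CH2:7])=[N+:1]=[N-:9]>>CC(C)[C:3]1=[CH:6][CH2:7][N:9]=[N:1]1`: C7-N9 is the new bond, and no bonded pair of atoms comes apart. The step drawn here, read from left to right, is a 1,5-electrocyclisation of a vinyldiazo compound to a 3H-pyrazole.

On the left stands an open-chain diazo compound. C3 carries an isopropyl group and a vinyl group built from C6 and C7, and it has a double bond to N1. N1 bears a formal positive charge and has a double bond to N9, which bears a formal negative charge. C6 carries one hydrogen, and C7 is the methylene end of the vinyl group. On the right stands a neutral five-membered ring of C3, C6, C7, N9 and N1, with the isopropyl group on C3. C7 keeps its two hydrogens and now links C6 to N9, and N9 has no substituent. C7-C6 drops to a single bond, C6-C3 rises to a double bond, and C3-N1 drops to a single bond.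

Both levels are run on one set of geometries, from B3LYP-D3(BJ)/def2-SVP; a reaction energy is the difference between the reactant and the product, each at its lowest located minimum; all energies are electronic energies in the gas phase. From M06-2X/def2-TZVP to ωB97M-V/def2-TZVP this step's reaction energy goes from -12.4 kcal/mol to -16.4 kcal/mol: a shift of -4.0 kcal/mol. Over 97 counted steps of this class, the median shift is -3.8 kcal/mol and eight of ten fall between -4.5 kcal/mol and -3.5 kcal/mol; among those counted, this step lies inside that span. On a further step of the class, the reaction energy at ωB97M-V/def2-TZVP is estimated as the one at M06-2X/def2-TZVP less 3.8 kcal/mol, allowing 0.7 kcal/mol (how far that span reaches from its median); the margin tells how well the one level can stand in for the other in this class, not how accurate either is. This step by the rule: -12.4 kcal/mol less 3.8 kcal/mol comes to -16.2 kcal/mol, where ωB97M-V/def2-TZVP gives -16.4 kcal/mol, a gap of 0.2 kcal/mol, inside the margin.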